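Take the structures as drawn, `c1ccc(O/[C:3](=[CH:1]/[CH:8]=[CH2:2])[CH:5]=[CH2:4])cc1>>c1ccc(O[C:3]2=[CH:5][CH2:4][CH2:2][CH:8]=[CH:1]2)cc1`, and ask with me which groups sit on or next to the reacting atoms. Where do you look? Look at C2 and C4, the two methylene ends of the open chain, each carrying two hydrogens. Next to C2 stands C8, and next to C4 stands C5, each a carbon with one hydrogen. And the phenoxy group? It hangs through its oxygen on C3, in the middle of the chain, with C5 between it and C4. The phenyl ring holds none of the atoms that change their bonds.

What has to happen to reach the right-hand side? C2-C4 forms. C2-C8, C1-C3 and C5-C4 each drops to a single bond, and C8-C1 and C3-C5 each rises to a double bond. The drawn product holds a new ring of six carbons, and the phenoxy group stays on C3.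

As drawn, from left to right, this step is a 6 pi electrocyclic ring closure.

Where does the geometry come from? The saddle point and the minima on both sides were optimised at B3LYP-D3(BJ)/def2-SVP, and every other level you meet today is a single point on those geometries. That leaves you with two open questions. How far does the barrier differ from level to level? And how high does it come at each one?

Unless something else is named, barriers are counted from the reactant at its lowest located minimum and given in electronic energy, in the gas phase, at B3LYP-D3(BJ)/def2-SVP.

Take the shifts, one level at a time. Going from B3LYP-D3(BJ)/def2-SVP to M06-2X/6-31G(d)//B3LYP-D3(BJ)/def2-SVP, in electronic energy in the gas phase, moves the barrier, counted from the reactant at its lowest located minimum, by 1.0 kcal/mol: the two values count as about the same. What comes with the next level? Going from B3LYP-D3(BJ)/def2-SVP to ωB97M-V/def2-TZVP//B3LYP-D3(BJ)/def2-SVP, in electronic energy in the gas phase, raises the barrier, counted from the reactant at its lowest located minimum, by 2.3 kcal/mol. And with the last one? Going from B3LYP-D3(BJ)/def2-SVP to ωB97X-D/def2-TZVP//B3LYP-D3(BJ)/def2-SVP, in electronic energy in the gas phase, raises the barrier, counted from the reactant at its lowest located minimum, by 2.4 kcal/mol.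

Now you can turn to the barriers themselves, in the same order of levels. With the saddle point and the minima on both sides kept as optimised at B3LYP-D3(BJ)/def2-SVP, the barrier in electronic energy above the reactant at its lowest located minimum in the gas phase comes to 27.9 kcal/mol at B3LYP-D3(BJ)/def2-SVP, 28.9 kcal/mol at M06-2X/6-31G(d), 30.2 kcal/mol at ωB97M-V/def2-TZVP and 30.3 kcal/mol at ωB97X-D/def2-TZVP.

Now the reaction energies, again level by level. What do you get when you set the closed ring against the open chain? For `C=C/C=C(\C=C)Oc1ccccc1` going to `C1=CC(Oc2ccccc2)=CCC1`, the calculation gives a reaction energy of -17.0 kcal/mol between the reactant and the product, each at its lowest located minimum, in electronic energy at B3LYP-D3(BJ)/def2-SVP in the gas phase. Next comes a reaction energy of -21.2 kcal/mol between the reactant and the product, each at its lowest located minimum, in electronic energy at M06-2X/6-31G(d)//B3LYP-D3(BJ)/def2-SVP in the gas phase. The computed list goes on with a reaction energy of -19.7 kcal/mol between the reactant and the product, each at its lowest located minimum, in electronic energy at ωB97M-V/def2-TZVP//B3LYP-D3(BJ)/def2-SVP in the gas phase. Last stands a reaction energy of -19.4 kcal/mol between the reactant and the product, each at its lowest located minimum, in electronic energy at ωB97X-D/def2-TZVP//B3LYP-D3(BJ)/def2-SVP in the gas phase.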